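A: Start with what sits around the reacting atoms in `O=[C:9]([N:2]=[N+:7]=[N-:1])[C:4]1(c2ccco2)CC1>>[N:1]#[N:7].O=[C:9]=[N:2][C:4]1(c2ccco2)CC1`. C9 is a carbonyl carbon, and besides its oxygen it has two partners, C4 and the azide nitrogen N2. C4 is a quaternary cyclopropane carbon that also bears a furan ring, joined through the ring carbon next to the furan oxygen.

B: And the azide chain?

A: N2 is bonded to C9 and to N7. N7 carries the formal plus charge, and N1 at the end of the chain carries the formal minus charge.

B: What does the right side of the arrow ask for?

A: The left side is one molecule and the right side is two: dinitrogen `[N:1]#[N:7]` and the isocyanate `O=[C:9]=[N:2][C:4]1(c2ccco2)CC1`. N1 and N7 leave as dinitrogen, so N2-N7 breaks. N2 stays on C9 and has C4 as its new partner, so C4-N2 forms and C4-C9 breaks.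

B: So the cyclopropane carbon changes partners, from carbon to nitrogen, with both rings still on it?

A: Yes. Both rings stand on C4 on each side of the arrow, and the two methylene carbons of the cyclopropane ring take no part in any change as drawn.

B: What is left at C9?

A: C9 keeps its oxygen, and C9-N2 rises to a double bond, which gives the isocyanate. N7-N1 rises to a triple bond in the dinitrogen, and the formal charges of the azide are gone.

B: Two bonds break and one forms in this step. How high is the saddle point between these structures?

A: Each number in a solvent rests on single points at the gas-phase geometries, in electronic energy at B3LYP-D3(BJ)/def2-SVP, and is set against the gas phase; the barrier is counted from the minimum at the reactant end of the path; up to 0.5 kcal/mol counts as about the same. The calculation finds a barrier of 38.7 kcal/mol in the gas phase.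

B: The saddle point in question is the one that joins the acyl azide to dinitrogen and the isocyanate.

A: The conductor-like model lowers the barrier by 1.8 kcal/mol in acetonitrile and lowers it by 1.0 kcal/mol in toluene. SMD lowers the barrier by 1.1 kcal/mol in acetonitrile and lowers it by 0.4 kcal/mol in toluene: the second counts as about the same as in the gas phase.

B: The two continuum models part most for acetonitrile: SMD gives a barrier 0.7 kcal/mol higher than the conductor-like model. By charge is meant the IAO charge.

A: The labelled atoms are the carbonyl carbon C9, the cyclopropane carbon C4 and the azide nitrogens N2, N7 and N1; at them C4-N2 forms, C4-C9 and N2-N7 break, C9-N2 rises to a double bond and N7-N1 rises to a triple bond. The labelled atoms bear 0.40 e less charge, whatever its sign, at the transition state than at the reactant end of the path. Take 100 steps computed alike whose labelled atoms bear over 0.10 e less charge, signs aside, at the transition state: acetonitrile in the conductor-like model lowers the barrier in 31 of them, leaves it about the same in 36 and raises it in 33; this step is among the 31 with the lower barrier; in SMD acetonitrile lowers this step's barrier. On the same geometries the more reliable ωB97M-V/def2-TZVP gives this step a gas-phase barrier of 31.2 kcal/mol.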